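In `C[C-:5]([N+:2](CC#N)=[CH2:1])[CH:4]=[C:3](C)[CH3:10]>>C/[C:5]([N:2](CC#N)[CH3:1])=[CH:4]/[C:3](C)=[CH2:10]`, the bond to be made is H10-C1 and the bond to be broken is H10-C10. The step drawn here, read from left to right, is a [1,6] shift of hydrogen from a methyl group, cis to the dipole on the far carbon of the vinyl group, to the methylene end of a vinyl azomethine ylide, giving an N-methyl-1-aminodiene. The reactant is the ylide: N2 carries a formal positive charge and C5 a formal negative charge. N2 is joined to C1 by a double bond, to C5 by a single bond, and to a cyanomethyl group. C1 is a methylene carbon with two hydrogens. C5 bears a methyl group and is joined to C4, and C4 is doubly bonded to C3. C3 bears two methyl groups, and one of them, C10, is the carbon that holds H10. The product is an aminodiene with no formal charges. N2-C1 drops to a single bond, and C1, with the former H10 on it, is a methyl group on N2. C4-C5 rises to a double bond, and C3-C4 drops to a single bond. C10-C3 rises to a double bond, with C10 as the methylene end of the diene. C5 carries N2 and a methyl group, and the drawing sets this methyl group trans to C3 across C4-C5.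

The energies are electronic, in the gas phase; both levels are run on one set of geometries, from B3LYP-D3(BJ)/def2-SVP; each reaction energy is taken between the reactant and the product, each at its lowest located minimum. This step's reaction energy is -24.0 kcal/mol at B3LYP-D3(BJ)/def2-SVP and -29.3 kcal/mol at ωB97M-V/def2-TZVP, a shift of -5.3 kcal/mol. For this class (127 counted steps), the shift has a median of -4.5 kcal/mol, eight of ten from -5.7 kcal/mol to -3.3 kcal/mol; this step, one of those counted, lies inside that span. Given a further step of the class, take 4.5 kcal/mol off its reaction energy at B3LYP-D3(BJ)/def2-SVP to estimate the one at ωB97M-V/def2-TZVP, with a margin of 1.2 kcal/mol (how far that span reaches from its median); the margin tells how well the one level can stand in for the other in this class, not how accurate either is. Worked on this step, -24.0 kcal/mol less 4.5 kcal/mol makes -28.5 kcal/mol; at ωB97M-V/def2-TZVP the calculation gives -29.3 kcal/mol, a gap of 0.8 kcal/mol, inside the margin; the rule aside, 5.3 kcal/mol separates the value at B3LYP-D3(BJ)/def2-SVP from the value at ωB97M-V/def2-TZVP.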